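What sits on the reacting atoms of `CCC[CH2:5][OH:6]` and `Fc1cccc([N:7]=[CH2:2])c1`? C5 carries a propyl chain, O6 and the hydrogen H5, and O6 carries H6. N7 carries a phenyl ring with a fluorine meta to it, and C2 is a methylene end doubly bonded to N7. The step as drawn is `CCC[CH2:5][OH:6].Fc1cccc([N:7]=[CH2:2])c1>>CCC[CH:5]=[O:6].Fc1cccc([NH:7][CH3:2])c1`. The step drawn here, read from left to right, is an uncatalysed transfer of two hydrogens from an alcohol to an imine. What must change? H5-C2 and H6-N7 form, while H5-C5 and O6-H6 break. C5-O6 rises to a double bond, and C2-N7 drops to a single bond.

How hard should that be? The forecaster reasoned that without catalyst or base the hydride would have to leave a neutral carbon as the proton left a neutral oxygen. Such a transfer should need a tight cyclic geometry and charge separation at the saddle point. The propyl chain should ease the departure of the hydride. The aryl ring should make C2 more electrophilic, and the fluorine should help further. The aryl nitrogen should also accept a proton poorly, which would partly cancel this help.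

And the balance of the step? The forecaster judged that reducing the imine double bond would pay more than reducing the aldehyde double bond, because the imine double bond should be the weaker one. The lost conjugation with the fluorinated ring should trim that gain. The step should therefore run downhill.

Before any number can mean anything, one must ask which energy is meant and where its count begins. The setting, unless another is named: electronic energy, ωB97M-V/def2-TZVP//B3LYP-D3(BJ)/def2-SVP, the gas phase, with a barrier measured from the separated molecules. The saddle point stands at a barrier of 25.4 kcal/mol at ωB97M-V/def2-TZVP//B3LYP-D3(BJ)/def2-SVP in the gas phase, in electronic energy, above the separated molecules. The blind forecast of 35.0 kcal/mol for the barrier in electronic energy above the separated molecules at ωB97M-V/def2-TZVP//B3LYP-D3(BJ)/def2-SVP in the gas phase came out 9.6 kcal/mol too high.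

Is that the only barrier worth quoting? Zero-point energy is the next term to ask about. With it the calculation has a barrier of 23.1 kcal/mol at ωB97M-V/def2-TZVP//B3LYP-D3(BJ)/def2-SVP in the gas phase, in electronic energy with zero-point energy, above the separated molecules. Enthalpy brings a barrier of 22.4 kcal/mol at ωB97M-V/def2-TZVP//B3LYP-D3(BJ)/def2-SVP in the gas phase, in enthalpy, above the separated molecules. The free energy of activation is the free-energy gap between the saddle point and the starting state, the quantity that sets the rate of the step. The count in that kind of energy opens with a barrier of 35.7 kcal/mol at ωB97M-V/def2-TZVP//B3LYP-D3(BJ)/def2-SVP in the gas phase, in free energy (harmonic, 1 atm), above the separated molecules. What do the low modes do? Their treatment yields a barrier of 36.9 kcal/mol at ωB97M-V/def2-TZVP//B3LYP-D3(BJ)/def2-SVP in the gas phase, in free energy (low modes after Grimme, 1 atm), above the separated molecules. The standard state remains to be asked about. Harmonic modes give a barrier of 33.8 kcal/mol at ωB97M-V/def2-TZVP//B3LYP-D3(BJ)/def2-SVP in the gas phase, in free energy (harmonic, 1 M), above the separated molecules. The final variant is a barrier of 35.0 kcal/mol at ωB97M-V/def2-TZVP//B3LYP-D3(BJ)/def2-SVP in the gas phase, in free energy (low modes after Grimme, 1 M), above the separated molecules.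

So far every count began at the separated molecules. What if it begins at the complex of the two partners? From there the calculation places a barrier of 32.7 kcal/mol at ωB97M-V/def2-TZVP//B3LYP-D3(BJ)/def2-SVP in the gas phase, in electronic energy, above the complex of the two partners. Free energy from that zero comes to a barrier of 30.5 kcal/mol at ωB97M-V/def2-TZVP//B3LYP-D3(BJ)/def2-SVP in the gas phase, in free energy (low modes after Grimme, 1 M), above the complex of the two partners.

Where does the step lead? The path has a -13.3 kcal/mol reaction energy at ωB97M-V/def2-TZVP//B3LYP-D3(BJ)/def2-SVP in the gas phase, in electronic energy, between the minima at the two ends of the path. The molecules show a -13.3 kcal/mol reaction energy at ωB97M-V/def2-TZVP//B3LYP-D3(BJ)/def2-SVP in the gas phase, in electronic energy, between the separate, relaxed molecules of the two sides. The blind forecast of -7.0 kcal/mol for the reaction energy in electronic energy between the separate, relaxed molecules of the two sides at ωB97M-V/def2-TZVP//B3LYP-D3(BJ)/def2-SVP in the gas phase came out 6.3 kcal/mol too high.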